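Start with the groups that sit on the reacting atoms of this step: `CC[CH2:7][C:9](=[O:1])[N-:2][N+:3](C)(C)C>>CC[CH2:7][N:2]=[C:9]=[O:1].C[N:3](C)C`. The step drawn here, read from left to right, is a Curtius-type rearrangement of an N-acyl aminimide, the carbon group passing from the acyl carbon to nitrogen as the tertiary amine leaves. What do you see at C9? It is a carbonyl carbon, double-bonded to O1 and single-bonded to N2 and to C7, and C7 is the methylene end of a propyl chain. And the two nitrogens? N2 carries the formal negative charge and has two neighbours, C9 and N3. N3 carries the formal positive charge and bears three methyl groups besides N2. The two charges stand on bonded atoms and cancel, which leaves the reactant neutral overall. Which bonds change? C7-C9 breaks, N2-N3 breaks, and C7-N2 forms. C9-N2 rises to a double bond. What comes out? You get two neutral molecules with no formal charges: propyl isocyanate, in which N2 stands between C7 and C9, and trimethylamine, with N3 as its nitrogen. The level is B3LYP-D3(BJ)/def2-SVP throughout, and the kind of energy is electronic; the structures are the gas-phase ones throughout, and a solvent model is laid on them in single-point calculations; as its zero a barrier has the reactant at its lowest located minimum. For this step a barrier of 33.2 kcal/mol in the gas phase stands beside one of 38.8 kcal/mol in a conductor-like polarizable continuum model of acetonitrile, a shift of +5.6 kcal/mol with the change of medium. Looking at all 33 counted steps of this class, the median of the shifts is +5.1 kcal/mol, and +4.3 kcal/mol to +6.0 kcal/mol is the span of eight in ten; this step is one of the counted; it lies within that span. With a further step of the class in view, the barrier in the gas phase plus 5.1 kcal/mol serves as the estimate of the one in the conductor-like model of acetonitrile, the margin being 0.9 kcal/mol (so far does the span reach from its median); that margin is on the change of medium alone. On the present step 33.2 kcal/mol plus 5.1 kcal/mol comes out at 38.3 kcal/mol; in the conductor-like model of acetonitrile the calculation finds 38.8 kcal/mol, a distance of 0.5 kcal/mol, inside the margin; had nothing been added, 5.6 kcal/mol would lie between the two.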